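Start with what hangs on each reacting atom in the drawing: `FC(F)[C:5]#[N+:3][S-:6].CC/[CH:9]=[CH:4]/C=O>>CC[C@@H:9]1[S:6][N:3]=[C:5](C(F)F)[C@H:4]1C=O`. The step drawn here, read from left to right, is a 1,3-dipolar cycloaddition of a nitrile sulfide to an alkene.

In the nitrile sulfide, C5 carries a difluoromethyl group, a carbon with two fluorines and one hydrogen, and is joined to N3 by a triple bond. N3 bears the formal plus charge. Its other neighbour is S6, a terminal sulfur with the formal minus charge. That makes three reacting atoms in a row, with a substituent on C5 alone.

The other partner is an aldehyde with a trans carbon-carbon double bond between C9 and C4. C9 carries an ethyl group and one hydrogen. C4 carries a formyl group and one hydrogen, so the carbonyl stands directly on a reacting atom, while the carbon-oxygen double bond itself stays as drawn.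

Pairing the ends is a matter of reading the labels. C5-C4 forms, which joins the carbon bearing the difluoromethyl group to the carbon bearing the formyl group. S6-C9 forms, which joins the sulfur to the carbon bearing the ethyl group. C5-N3 goes from a triple bond to a double bond, and C4-C9 drops to a single bond.

The product is a neutral five-membered ring with sulfur and nitrogen side by side and one double bond, between N3 and C5. C4 and C9 are now ring stereocentres, each keeping its hydrogen and its substituent.

Counted from the complex of the two partners: electronic energies, gas phase, geometries from B3LYP-D3(BJ)/def2-SVP throughout. A complex of the two molecules lies 11.8 kcal/mol below them at B3LYP-D3(BJ)/def2-SVP, and the saddle point 1.4 kcal/mol below them: counted from the separated molecules the barrier would be negative, so the barriers here count from the complex. The depth of the complex is no sharp number here: in a double-zeta basis close partners borrow each other's basis functions, and that lowers both the complex and the transition state by a few kcal/mol against the separated molecules. This step's barrier reads 10.4 kcal/mol at B3LYP-D3(BJ)/def2-SVP and 11.7 kcal/mol at ωB97M-V/def2-TZVP, a move by +1.3 kcal/mol. The class's own record, 667 steps computed alike: a median move of +2.8 kcal/mol, eight of ten from +1.7 kcal/mol to +4.0 kcal/mol: this step lies under the lower end of that span. In eight of ten or more of these steps the class's median, added to the barrier at B3LYP-D3(BJ)/def2-SVP, gave the barrier at ωB97M-V/def2-TZVP to within 1.2 kcal/mol: on a next step of the class computed alike allow for that much. For this step the sum did not come within the allowance: 13.2 kcal/mol, 1.5 kcal/mol from its barrier at ωB97M-V/def2-TZVP; taken as it is, the barrier at B3LYP-D3(BJ)/def2-SVP misses that at ωB97M-V/def2-TZVP by 1.3 kcal/mol; this step is itself among the 667 steps counted.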